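`C[N+:2](C)([O-:8])[CH2:9][CH2:3]C(F)(F)C(F)(F)F>>C[N:2](C)[OH:8].FC(F)(F)C(F)(F)[CH:3]=[CH2:9]`

`CC(C)C[CH2:3][CH2:9][N+:2](C)(C)[O-:8]>>CC(C)C[CH:3]=[CH2:9].C[N:2](C)[OH:8]`

As drawn, from left to right, either reaction is a Cope elimination.

The single change between the two structures is the group on C3: a pentafluoroethyl group in the pentafluoroethyl member, an isobutyl group in the isobutyl member. The rest of the reactant is common to both. Each reactant is a tertiary amine oxide: N2 carries a formal positive charge and is bonded to two methyl groups, to the methylene carbon C9, and to O8, which carries a formal negative charge. C9 is bonded to C3, and C3 carries H3, a second hydrogen and the varied group. In both reactions the H3-O8 bond forms, while the H3-C3 and C9-N2 bonds break in the same step. The C3-C9 bond rises to a double bond. The varied group thus stands directly on C3, a reacting atom. The products of each reaction are dimethylhydroxylamine, in which N2 is neutral and O8 bears the former H3, and a terminal alkene. In that alkene, C9 is a methylene end, and C3 bears one hydrogen and the varied group.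

The numbers compared are barriers at B3LYP-D3(BJ)/def2-SVP in the gas phase; the geometries come from B3LYP-D3(BJ)/def2-SVP for both kinds of energy, the harmonic frequencies from the same level; a barrier means, for both members, the height above the reactant at its lowest located minimum; a gap is called only where it is larger than 1.0 kcal/mol; the free energies are for 298.15 K, each molecule taken as an ideal gas at 1 atm. In electronic energy one finds a barrier of 13.2 kcal/mol for the pentafluoroethyl member and of 18.9 kcal/mol for the isobutyl member; the gap is 5.7 kcal/mol, and the lower barrier is the pentafluoroethyl member's. In free energy the barrier is 9.8 kcal/mol for the pentafluoroethyl member and 14.9 kcal/mol for the isobutyl member: the two lie 5.1 kcal/mol apart, and the pentafluoroethyl member has the lower barrier. From electronic energy to free energy the pentafluoroethyl member's barrier moves by -3.4 kcal/mol and the isobutyl member's by -4.0 kcal/mol; the isobutyl member's barrier less the pentafluoroethyl member's makes a gap of +5.7 kcal/mol before the change and of +5.1 kcal/mol after, a move of 0.6 kcal/mol. Among 65 counted pairs that 82 reactions of the class form, a single barrier moves by a median of 4.5 kcal/mol, the gap of a pair by a median of 0.9 kcal/mol, signs left aside; eight of ten gaps stay within 1.5 kcal/mol; taken over the 57 pairs whose gap is called in electronic energy: the same order in free energy in 46, the other order in none, too close to call in 11; this pair is one of those counted. For a further pair of this class, the gap in free energy is usually found within 1.5 kcal/mol of the gap in electronic energy; against a gap's 0.9 kcal/mol, a barrier's own median move is 4.5 kcal/mol: twice as much or more; these numbers are on the change of the kind of energy alone, not on how true the harmonic treatment is. For this pair the gap's move is 0.6 kcal/mol: within the 1.5 kcal/mol that covers eight cases of ten; the pair's order holds: the pentafluoroethyl member has the lower barrier in electronic energy and in free energy.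

How often such an estimate holds was counted on some computed cases of the class; for further cases it may hold less often.

The electronic barriers are better taken from ωB97M-V/def2-TZVP, which on the same geometries gives 19.6 kcal/mol for the pentafluoroethyl member and 28.8 kcal/mol for the isobutyl member.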